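`CC(C)/[CH:3]=[S+:8]/[O-:2].C/[CH:6]=[CH:4]\c1ccoc1>>CC(C)[C@H:3]1[S:8][O:2][C@@H:4](c2ccoc2)[C@H:6]1C`

`CC(C)/[CH:3]=[S+:8]/[O-:2].C/[CH:6]=[CH:4]\C(F)(F)F>>CC(C)[C@H:3]1[S:8][O:2][C@@H:4](C(F)(F)F)[C@H:6]1C`

As drawn, from left to right, either reaction is a 1,3-dipolar cycloaddition of a sulfine (a thiocarbonyl oxide) to an alkene.

The single change between the two structures is the group on C4: the 3-furyl member has a 3-furyl ring there, a five-membered ring with one oxygen, and the trifluoromethyl member has a carbon bearing three fluorines. The sulfine is the same molecule in both reactions. Its carbon C3 carries an isopropyl group and a hydrogen and is double-bonded to sulfur S8, and S8 is bonded to oxygen O2; as drawn, S8 has the positive formal charge and O2 the negative one. The alkene has a double bond C6-C4, with a methyl group on C6 and the varied group on C4. In both reactions two bonds form: C3-C6 joins the sulfine carbon to the methyl-bearing alkene carbon, and O2-C4 joins the sulfine oxygen to the other alkene carbon. C3-S8 drops to a single bond, and C6-C4 drops to a single bond. The varied group sits on an atom that gains a bond. Each product is a five-membered ring of C3, S8, O2, C4 and C6 with no formal charges, and it keeps the isopropyl group on C3, the methyl group on C6 and the varied group on C4.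

The geometries come from the gas phase for both media; every barrier below is an electronic energy at B3LYP-D3(BJ)/def2-SVP; at 1.0 kcal/mol or less a gap counts as too close to call; the two barriers have one kind of zero: the separated molecules.

For the 3-furyl member the barrier in the gas phase is 7.9 kcal/mol, for the trifluoromethyl member it is 8.9 kcal/mol: 1.0 kcal/mol apart, and so too close to call.

In a conductor-like polarizable continuum model of toluene, the 3-furyl member has a barrier of 8.6 kcal/mol and the trifluoromethyl member one of 9.9 kcal/mol; between the two lies a gap of 1.3 kcal/mol, the 3-furyl member being the lower.

With the change of medium the 3-furyl member's barrier moves by +0.7 kcal/mol and the trifluoromethyl member's by +1.0 kcal/mol; with its sign, as the trifluoromethyl member's barrier less the 3-furyl member's, the gap reads +1.0 kcal/mol and then +1.3 kcal/mol: a move of 0.3 kcal/mol.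

For the 436 pairs counted in this class, which 356 reactions make up, the sizes of the moves have these medians: 1.2 kcal/mol for a barrier, 0.3 kcal/mol for a gap; for eight of ten gaps the move is 0.6 kcal/mol or less; among the 297 pairs with a called gap in the gas phase the order is the same in the conductor-like model of toluene for 272, the other way round for none and too close to call for 25; this pair is one of those counted.

For a further pair of this class, the gap in the gas phase carries over to the conductor-like model of toluene as it is, within 0.6 kcal/mol in eight cases of ten; a single barrier is another matter: its median move, 1.2 kcal/mol, is at least twice the gap's, 0.3 kcal/mol; these numbers leave aside how near the continuum model comes to the truth.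

Worked on this pair: a move of 0.3 kcal/mol, within the 0.6 kcal/mol that eight of ten keep; the order of the two is too close to call in the gas phase and called in the conductor-like model of toluene, with the 3-furyl member the lower.

How often such an estimate holds was counted on some computed cases of the class; for further cases it may hold less often.

The def2-SVP basis is too small for the bonds of oxidised sulfur. Outside that comparison, on the same geometries, the more reliable ωB97M-V/def2-TZVP gives gas-phase barriers of 19.3 kcal/mol for the 3-furyl member and 21.3 kcal/mol for the trifluoromethyl member. By those values the 3-furyl member has the lower barrier.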